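Bonds to make and break, read off the drawing: `c1cc(-c2cn[c:1]([N:8]=[N+:3]=[N-:7])[n:6]c2)co1>>c1cc(-c2cn[c:1]3[n:8][n:3][n:7][n:6]3c2)co1`.

The step drawn here, read from left to right, is an azide-tetrazole ring closure.

N6-N7 is the one bond to make, and the drawing breaks none. The left side is a single molecule: a pyrimidine ring with an open azide chain on C1 and a furan ring on the ring carbon opposite C1. The chain runs from C1 through N8 and N3 to N7, its free end. N3 carries a formal plus charge and N7 a formal minus charge. N6 is a ring nitrogen bonded directly to C1, and in this molecule it has two bonded neighbours and no link to the chain.

The right side is again a single molecule, made of the same atoms, now with two fused rings. N6-N7 closes a five-membered ring of C1, N8, N3, N7 and N6, which is one carbon and four nitrogens. This new tetrazole ring shares C1 and N6 with the six-membered ring, and N6 now has three bonded neighbours. C1-N8, a single bond on the left, gains double-bond character on the right. The product as drawn carries no formal charges.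

Throughout this class one molecule becomes another; for both reaction energies the reactant side's energy is taken off the product side's: a difference between the reactant and the product, each at its lowest located minimum; the level is B3LYP-D3(BJ)/def2-SVP in the gas phase, for geometries and harmonic frequencies too; 298.15 K, every species an ideal gas at 1 atm.

The electronic reaction energy of this step, 6.0 kcal/mol, becomes 7.9 kcal/mol in free energy: the correction amounts to +1.9 kcal/mol.

+1.7 kcal/mol is the entropy term by itself: with the count of molecules unchanged, translation carries over and rotation nearly so; zero-point energy and thermal enthalpy make up the other +0.2 kcal/mol of the correction.

Over all 14,077 computed steps in which one molecule becomes another, whatever their class, none larger than 26 non-hydrogen atoms, the median of the corrections is 0.0 kcal/mol and four in five fall between -1.7 kcal/mol and +2.8 kcal/mol; for any such step of a class not counted here the electronic reaction energy stands as the estimate; margin 2.8 kcal/mol.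

Counting this class alone, 401 steps give a median correction of +2.2 kcal/mol, four in five between +1.9 kcal/mol and +2.7 kcal/mol; this step lies at the lower end of that range.

The finer rule puts the reaction energy in free energy of a further step of the class at its electronic reaction energy plus 2.2 kcal/mol, margin 0.5 kcal/mol (how far that range reaches from its median); neither margin says how accurate a reaction energy is at this level: each measures the spread of the correction.

On this step the coarser rule adds nothing: 6.0 kcal/mol against 7.9 kcal/mol computed, 1.9 kcal/mol apart, inside the coarser rule's margin of 2.8 kcal/mol.

The class's rule yields 6.0 kcal/mol plus 2.2 kcal/mol, that is 8.2 kcal/mol, and leaves 0.3 kcal/mol to the computed 7.9 kcal/mol: inside the class's margin of 0.5 kcal/mol; here the class's rule comes nearer.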